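Which bonds have to be made and broken in `C/[N+:5]([CH2-:4])=[CH:1]\C#N.[CH:8]#[CH:6]>>C[N:5]1[CH2:4][CH:6]=[CH:8][C@H:1]1C#N`, and how firm is the barrier of this step?

Two bonds have to be made, C1-C8 and C4-C6; the triple bond C8-C6 drops to a double bond, and the double bond C1-N5 drops to a single bond. The step drawn here, read from left to right, is a 1,3-dipolar cycloaddition of an azomethine ylide to an alkyne.

Let us go through the two molecules as drawn. The ylide reacts through a unit of three atoms: C4, N5 and C1. C4 is a methylene end with two hydrogens and a formal negative charge. N5 bears the formal positive charge and a methyl group, and it carries a double bond to C1. C1 bears one hydrogen and a cyano group. The two ends of the unit, C4 and C1, therefore differ in what they carry. The alkyne is the plain parent: two carbons, C6 and C8, with one hydrogen each and no substituent. In the labelling, C8 pairs with C1, the carbon with the cyano group, and C6 pairs with C4, the methylene end. No atom is lost from either molecule, and the product holds every atom of both.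

The product is a five-membered ring of N5, C4, C6, C8 and C1, with the double bond of the ring between C6 and C8. N5 is a neutral ring amine that keeps its methyl group, and the formal charges are gone. C4 remains a methylene, now bonded to C6. C1, now bonded to C8, keeps its hydrogen and its cyano group and has become a stereocentre, drawn as one enantiomer.

The geometries come from B3LYP-D3(BJ)/def2-SVP; the barriers, electronic energies in the gas phase, count from the complex of the two partners. The barriers here count from the complex to which the two molecules first bind: at B3LYP-D3(BJ)/def2-SVP it lies 6.5 kcal/mol below them, and from them the barrier would read -0.3 kcal/mol, a negative number. The depth of the complex is no sharp number here: in a double-zeta basis close partners borrow each other's basis functions, and that lowers both the complex and the transition state by a few kcal/mol against the separated molecules. The barrier of this step: 6.2 kcal/mol at B3LYP-D3(BJ)/def2-SVP; 6.8 kcal/mol at B3LYP-D3(BJ)/def2-TZVP; the move, +0.6 kcal/mol. For that change the class's median is +0.9 kcal/mol over 137 steps computed alike; eight of ten lie between +0.2 kcal/mol and +1.4 kcal/mol; this step lies inside that span. A next step of this class computed alike: its barrier at B3LYP-D3(BJ)/def2-SVP plus the class's median, give or take 0.7 kcal/mol, is what to expect at B3LYP-D3(BJ)/def2-TZVP: it held in eight of ten or more of these steps. For this step too the sum came within the allowance: 7.1 kcal/mol, 0.3 kcal/mol from its barrier at B3LYP-D3(BJ)/def2-TZVP; taken as it is, the barrier at B3LYP-D3(BJ)/def2-SVP misses that at B3LYP-D3(BJ)/def2-TZVP by 0.6 kcal/mol; this step is itself among the 137 steps counted.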